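`FC(F)(F)[C:6]1=[N:5][C@@H:1](C2CCC2)[CH2:9]1`

At the reactant end of the path stands a four-membered ring made of C1, N5, C6 and C9. C6 carries the trifluoromethyl group and a double bond to N5. C1 carries a hydrogen and a cyclobutyl ring, and it is a stereocentre. C9 is a methylene group that joins C1 to C6, so the ring closes through two carbon-carbon single bonds and one carbon-nitrogen single bond, with the carbon-nitrogen double bond as its fourth side. The cyclobutyl ring is a second four-membered ring in the molecule, and the drawing leaves it as it is. The reaction as drawn is `FC(F)(F)[C:6]1=[N:5][C@@H:1](C2CCC2)[CH2:9]1>>FC(F)(F)[C:6](/[N:5]=[CH:1]/C1CCC1)=[CH2:9]`.

As drawn, from left to right, this step is a four-electron ring opening of a 1-azetine.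

Reading the two sides against each other, C9-C1 breaks, and the ring of C1, N5, C6 and C9 opens to a chain that runs from C9 through C6 and N5 to C1. On the right-hand side C9-C6 rises to a double bond, N5-C1 rises to a double bond, and C6-N5 drops to a single bond. The trifluoromethyl group stays on C6 and the cyclobutyl ring stays on C1. C9 is now a methylene end, and C1 is no longer a stereocentre.

The setting, unless another is named: electronic energy, B3LYP-D3(BJ)/def2-SVP, the gas phase, with a barrier measured from the minimum at the reactant end of the path. The bond orders are of Wiberg's kind, in the IAO basis. The bond to follow along the path is C9-C1, the one that breaks. How long is C9-C1 on the climb, and what bond order does it carry?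

1% into the stretch of the path in which the bonds change, the electronic energy at B3LYP-D3(BJ)/def2-SVP in the gas phase stands at 13.6 kcal/mol above the minimum at the reactant end of the path; C9-C1 is 1.74 Å long (bond order 0.92).

The top of the climb comes next. How high is it? The saddle point comes out at a barrier of 31.0 kcal/mol in electronic energy above the minimum at the reactant end of the path at B3LYP-D3(BJ)/def2-SVP in the gas phase, and beside it stands a barrier of 33.9 kcal/mol in electronic energy above the minimum at the reactant end of the path at ωB97M-V/def2-TZVP//B3LYP-D3(BJ)/def2-SVP in the gas phase.

Where does the transition state lie? 35% of the stretch of the path in which the bonds change lies before the transition state. Judged by how far the bond change has come at the transition state, 45% (under 40% early, over 60% late), the transition state is central; the per cent of the stretch says where it lies on the way, which is another measure. The path runs in one stage.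

The breaking bond is C9-C1 once more. How far into the stretch does it reach the midpoint of its change? C9-C1 reaches half of its change at 38% of the stretch of the path in which the bonds change.

What length and bond order does C9-C1 show past the saddle point? 51% into the stretch of the path in which the bonds change, the electronic energy at B3LYP-D3(BJ)/def2-SVP in the gas phase stands at 26.4 kcal/mol above the minimum at the reactant end of the path; C9-C1 is 2.26 Å long (bond order 0.31). The point at 51% of that stretch is not the path's end: its energy stands 35.6 kcal/mol above the minimum at the product end of the path. The step has a reaction energy of -9.2 kcal/mol in electronic energy between the minima at the two ends of the path at B3LYP-D3(BJ)/def2-SVP in the gas phase.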